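Start with what the drawing shows. In `[H]/N=[CH:3]/[N:4](C)[C:6](N)=[O:8]` the nitrogen N4 carries three things: a methyl group, the imine carbon C3 with its own N-H imine nitrogen, and the carbonyl carbon C6. C6 in turn bears an amino group and the oxygen O8. The product `[H]/N=[CH:3]/[O:8]/[C:6](N)=[N:4]/C` has the same atoms, but the imine carbon now hangs on oxygen. The whole formimidoyl group moves from N4 to O8.

Reading the bonds one by one: C3-O8 forms and C3-N4 breaks. C6-N4 rises to a double bond, and C6-O8 drops to a single bond. The atoms involved are C3, N4, C6 and O8, and at the saddle point they make up a ring of four atoms. The methyl group stays on N4 and the amino group stays on C6 throughout.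

The saddle point and the minima on both sides were optimised at B3LYP-D3(BJ)/def2-SVP; every other level named below is a single point on those geometries. How high is the climb for this shift of a carbon group from nitrogen to oxygen? How much does the number move when the level changes? What does the product cost against the starting urea?

A word on conventions: what follows is electronic energy at B3LYP-D3(BJ)/def2-SVP in the gas phase wherever nothing else is named, with each barrier counted from the minimum at the reactant end of the path.

For the climb, with the saddle point and the minima on both sides kept as optimised at B3LYP-D3(BJ)/def2-SVP, the barrier in electronic energy above the minimum at the reactant end of the path in the gas phase comes to 61.7 kcal/mol at B3LYP-D3(BJ)/def2-SVP, 60.5 kcal/mol at B3LYP/def2-SVP and 61.4 kcal/mol at M06-2X/def2-TZVP.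

Next, the energy of the product side. At the geometry's own level the calculation gives a 27.8 kcal/mol reaction energy in electronic energy between the minima at the two ends of the path at B3LYP-D3(BJ)/def2-SVP in the gas phase. With the dispersion term left out it gives a 26.6 kcal/mol reaction energy in electronic energy between the minima at the two ends of the path at B3LYP/def2-SVP//B3LYP-D3(BJ)/def2-SVP in the gas phase. The third level gives a 24.7 kcal/mol reaction energy in electronic energy between the minima at the two ends of the path at M06-2X/def2-TZVP//B3LYP-D3(BJ)/def2-SVP in the gas phase.

Now the shifts in the barrier. According to the calculation, at B3LYP-D3(BJ)/def2-SVP, in electronic energy, the D3(BJ) dispersion term raises the barrier, counted from the minimum at the reactant end of the path, by 1.1 kcal/mol. For the third level, set against B3LYP-D3(BJ)/def2-SVP, M06-2X/def2-TZVP//B3LYP-D3(BJ)/def2-SVP moves the barrier, counted from the minimum at the reactant end of the path, by 0.2 kcal/mol, which counts as about the same, both in electronic energy in the gas phase.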